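Only the drawn structures, the bonds that change, the level of theory and the medium were open to the forecaster, and no number of the calculation was. All energies, distances and charges of the step lay out of its sight. The reaction as drawn is `C1CC[S:5]C1.C=C[CH2:2][Cl:4]>>C=C[CH2:2][S+:5]1CCCC1.[Cl-:4]`. As drawn, from left to right, this step is a bimolecular alkylation of a sulfide by an alkyl halide to a sulfonium salt. Partner A is `C1CC[S:5]C1`, which bears S5, and partner B is `C=C[CH2:2][Cl:4]`, which bears C2 and Cl4. The ring of partner A holds five atoms, four of them carbon. S5 is bonded to two ring carbons and carries no formal charge. Partner B is a chain of three carbons, and C2 stands at the end away from the carbon-carbon double bond. C2 bears Cl4. The S5-C2 bond forms and the C2-Cl4 bond breaks, while the double bond appears unchanged on both sides. The left side of the equation carries no formal charge, and the right side holds a cation with three bonds at sulfur beside a free chloride.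

The forecaster reasoned that the sulfur would attack C2 from the side opposite the chlorine. The forecaster expected partial charges at the transition state, and it thought that the surrounding medium would stabilize them strongly and pull the barrier down. The forecaster argued that the neighbouring double bond would delocalize partial positive charge at C2, and it judged that the barrier should lie under that of a simple primary alkyl chloride. The sulfur was thought to be a soft and polarizable nucleophile with an open approach to carbon. The forecaster concluded that the entropic price of joining two molecules would add to the barrier. The forecaster thought chloride a good leaving group that would need the medium as a bare anion, and it reasoned that this would keep the transition state from lying very late. The forecaster reasoned that sulfur-carbon bonds were long, so it expected a long forming S5-C2 distance. It expected the breaking C2-Cl4 bond to be stretched from its normal length. Both partial bonds should be elongated to a similar fractional degree and the charge separation should be only partly developed, and the forecaster concluded that the transition state would be central.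

The optimised saddle point has a single imaginary frequency of 271i cm-1, and the path runs in one stage. Take the bond that breaks. The path sets out from a C2-Cl4 distance of 1.85 Å at the reactant end of the path and reaches a C2-Cl4 distance of 2.45 Å at the transition state. The forecast of 2.40 Å for C2-Cl4 is 0.05 Å shorter than the calculated value and counts as a hit. On the sulfur side the same structure has an S5-C2 distance of 2.65 Å. The forecast of 2.48 Å for S5-C2 is 0.17 Å shorter than the calculated value. This contact ends at an S5-C2 distance of 1.85 Å at the product end of the path. Of the stretching of the two forming and breaking bonds in the imaginary mode, C2-Cl4 makes up 53%.

Now the energies. What follows is free energy (low modes after Grimme, 1 atm) at ωB97M-V/def2-TZVP on geometries from B3LYP-D3(BJ)/ma-def2-SVP (with p functions on hydrogen) in a conductor-like polarizable continuum model of acetonitrile wherever nothing else is named, with each barrier counted from the separated molecules; the geometries were optimised in that medium too. Between the two sides of the step stands a reaction energy in free energy (low modes after Grimme, 1 atm) between the separate, relaxed molecules of the two sides at ωB97M-V/def2-TZVP//B3LYP-D3(BJ)/ma-def2-SVP (with p functions on hydrogen) in a conductor-like polarizable continuum model of acetonitrile that comes to 4.2 kcal/mol. Which pairing of frontier orbitals lies closer? The calculation places the HOMO of partner A at -6.2 eV at B3LYP-D3(BJ)/ma-def2-SVP (with p functions on hydrogen) and the LUMO of partner B at -1.0 eV at B3LYP-D3(BJ)/ma-def2-SVP (with p functions on hydrogen). The gap from the HOMO of partner A to the LUMO of partner B at B3LYP-D3(BJ)/ma-def2-SVP (with p functions on hydrogen), 5.2 eV, is smaller than the gap from the HOMO of partner B to the LUMO of partner A at B3LYP-D3(BJ)/ma-def2-SVP (with p functions on hydrogen), 8.0 eV. What does reaching the saddle point cost each partner? The electronic distortion energy of partner B at B3LYP-D3(BJ)/ma-def2-SVP (with p functions on hydrogen) in a conductor-like polarizable continuum model of acetonitrile, 16.9 kcal/mol, is larger than that of partner A, 0.2 kcal/mol. For the balance at the saddle point, the 0.2 kcal/mol of electronic energy to distort partner A, the 16.9 kcal/mol of electronic energy to distort partner B and the electronic interaction energy of -10.8 kcal/mol between them add up to the barrier of 6.3 kcal/mol in electronic energy above the separated molecules at B3LYP-D3(BJ)/ma-def2-SVP (with p functions on hydrogen) in a conductor-like polarizable continuum model of acetonitrile. Counted in free energy, the step shows a 29.5 kcal/mol barrier in free energy (low modes after Grimme, 1 atm) above the separated molecules at ωB97M-V/def2-TZVP//B3LYP-D3(BJ)/ma-def2-SVP (with p functions on hydrogen) in a conductor-like polarizable continuum model of acetonitrile. The blind forecast of 23.0 kcal/mol for the barrier in free energy (low modes after Grimme, 1 atm) above the separated molecules at ωB97M-V/def2-TZVP//B3LYP-D3(BJ)/ma-def2-SVP (with p functions on hydrogen) in a conductor-like polarizable continuum model of acetonitrile lies 6.5 kcal/mol under the calculated value.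

The electrons come next. The bond orders are of Wiberg's kind, in the IAO basis and the charges are IAO charges, at B3LYP-D3(BJ)/ma-def2-SVP (with p functions on hydrogen). The sulfur starts with S5 with a charge of -0.03 e at the reactant end of the path and arrives at S5 with a charge of 0.17 e at the transition state. For the leaving atom the pair is Cl4 with a charge of -0.20 e at the reactant end of the path and Cl4 with a charge of -0.68 e at the transition state. Partner A has given up 0.27 e of charge at the transition state, and partner B has taken up 0.27 e of charge at the transition state. How far has each bond come? The saddle point has S5-C2 with a bond order of 0.28 at the transition state and C2-Cl4 with a bond order of 0.37. S5-C2 has made 30% of its change in bond order, while C2-Cl4 has made 60% of its change in bond order. C2-Cl4 is further along than S5-C2 at the transition state. On average the two forming and breaking bonds stand at 45% of their change in bond order at the transition state. The blind forecast that the transition state would be central holds: this is a central transition state.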